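The groups at the reacting atoms can be read straight off the two structures on the left-hand side. The first of them, `C/[N:9]=[N+:6](\C)[N-:2]C(=O)C(F)(F)F`, is a chain of three nitrogens: the end atom N9 carries a methyl group and is drawn double-bonded to the middle atom N6, N6 carries a second methyl group and the formal positive charge, and the other end atom N2 carries the formal negative charge and a trifluoroacetyl group. The second, `C[C:1](CC#N)=[CH2:3]`, is the alkene: C1 carries a methyl group and a cyanomethyl group, and C3 is a bare methylene end with two hydrogens. The right-hand side is `C[N:9]1[N:6](C)[N:2](C(=O)C(F)(F)F)[CH2:3][C@:1]1(C)CC#N`, one neutral ring of five atoms. As drawn, from left to right, this step is a 1,3-dipolar cycloaddition of an azimine to an alkene.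

Two bonds are new on the product side. N9-C1 forms between the methyl-bearing end of the nitrogen chain and the substituted alkene carbon, and N2-C3 forms between the acylated end of the chain and the methylene carbon. No bond breaks in the drawing. N9-N6 drops to a single bond, and C1-C3 drops to a single bond. The formal charges on N6 and N2 are gone on the product side, and each of the three nitrogens has three single bonds to its neighbours. C1 is bonded to N9, C3, the methyl group and the cyanomethyl group, and it is drawn as a stereocentre with one defined configuration.

A reaction energy is the difference between the separate, relaxed molecules of the two sides; the comparison is of electronic energies in the gas phase; both levels are run on one set of geometries, from B3LYP-D3(BJ)/def2-SVP. For this step the calculation gives a reaction energy of -41.8 kcal/mol at B3LYP-D3(BJ)/def2-SVP and of -42.0 kcal/mol at ωB97M-V/def2-TZVP, a shift of -0.2 kcal/mol. Within the class, over 232 counted steps, the median shift is -1.5 kcal/mol and eight of ten fall between -2.9 kcal/mol and -0.2 kcal/mol; among those counted, this step lies at the upper end of that span. For a further step of this class, take 1.5 kcal/mol off its reaction energy at B3LYP-D3(BJ)/def2-SVP to estimate the one at ωB97M-V/def2-TZVP, allowing 1.4 kcal/mol, as far as that span reaches from the median; the margin is on the shift between the two levels alone, not on how accurate either level is. Applied to this step, the rule turns -41.8 kcal/mol into -43.3 kcal/mol (less 1.5 kcal/mol); at ωB97M-V/def2-TZVP the calculation gives -42.0 kcal/mol, a gap of 1.3 kcal/mol, inside the margin.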